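`COC[N:6]=[N+:3]=[N-:4].C[C:2](C(=O)C(F)(F)F)=[CH2:1]>>COC[N:6]1[N:3]=[N:4][CH2:1][C@@:2]1(C)C(=O)C(F)(F)F`

`C=CC[N:6]=[N+:3]=[N-:4].C[C:2](C(=O)C(F)(F)F)=[CH2:1]>>C=CC[N:6]1[N:3]=[N:4][CH2:1][C@:2]1(C)C(=O)C(F)(F)F`

One class holds both reactions shown: taken from left to right as drawn, either one is a 1,3-dipolar cycloaddition of an azide to an alkene.

The methoxymethyl member and the allyl member have the same alkene on the left-hand side: C1 is a methylene end, double-bonded to C2, and C2 carries a methyl group and a ketone carbonyl with a trifluoromethyl group on its far side. Beside the alkene, each member has an organic azide, a chain of three nitrogens in the order N6, N3, N4, with a formal plus on N3 and a formal minus on N4. The right-hand side of each member is a single molecule that holds both partners. Two bonds are new there, N6-C2 and N4-C1, and they close a five-membered ring of N6, N3, N4, C1 and C2. No bond is gone outright. C2-C1 drops to a single bond, and N6-N3 drops to a single bond. The formal charges are absent from the right-hand side.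

The one group that is changed sits on N6. In the methoxymethyl member it is a methylene carbon carrying a methoxy oxygen; in the allyl member it is a methylene carbon carrying a vinyl end. On the left-hand side the group stands on the azide's end nitrogen. On the right-hand side it stands on the ring nitrogen bonded to N3 and C2, and that is again N6, an atom whose bonds change.

A reaction energy is, for both members, the difference between the separate, relaxed molecules of the two sides, left-hand side subtracted from right-hand side; what is compared throughout is the electronic reaction energy in the gas phase; lower means more negative or less positive, and a lower member is named only where the two differ by more than 1.0 kcal/mol; the structures of reactants and products were optimised once, at B3LYP-D3(BJ)/def2-SVP, and both levels use them.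

For the reaction energy at B3LYP/def2-SVP the calculation returns -17.4 kcal/mol for the methoxymethyl member and -15.8 kcal/mol for the allyl member; the two differ by 1.6 kcal/mol, with the methoxymethyl member the lower.

Taken at B3LYP-D3(BJ)/def2-SVP, the reaction energy is -27.6 kcal/mol in the methoxymethyl member's case and -25.6 kcal/mol in the allyl member's; the difference comes to 2.0 kcal/mol, and the lower value belongs to the methoxymethyl member.

The allyl member's reaction energy less the methoxymethyl member's equals the energy of an exchange on paper, in which the allyl member's reaction runs forwards and the methoxymethyl member's backwards.

On going from B3LYP/def2-SVP to B3LYP-D3(BJ)/def2-SVP the reaction energy of the methoxymethyl member shifts by -10.2 kcal/mol, the one of the allyl member by -9.8 kcal/mol: the difference goes from +1.6 kcal/mol to +2.0 kcal/mol, a change of 0.4 kcal/mol.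

From 505 reactions of this class 490 pairs were formed and counted: a reaction energy shifts by 7.2 kcal/mol in the median, a difference by 0.7 kcal/mol (sizes only); eight in ten differences change by 1.2 kcal/mol at most; for the 353 pairs that can be ranked at B3LYP/def2-SVP, the ranking at B3LYP-D3(BJ)/def2-SVP is the same in 310, reversed in none and too close to call in 43; this pair was itself counted.

For a pair of the class that was not counted, no correction is applied: the difference at B3LYP/def2-SVP is taken over at B3LYP-D3(BJ)/def2-SVP, and eight times out of ten that misses by 1.2 kcal/mol or less; the lower member stays the lower in 310 of 353 pairs that can be ranked; for a single reaction energy the median shift is 7.2 kcal/mol, two times the difference's 0.7 kcal/mol or more; whether either level is right in itself, these counts do not say.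

This pair's own difference changes by 0.4 kcal/mol between the two settings, within the rule's 1.2 kcal/mol; the ranking is the same both times: the methoxymethyl member lies lower at B3LYP/def2-SVP and at B3LYP-D3(BJ)/def2-SVP.

How often such an estimate holds was counted on some computed cases of the class; for further cases it may hold less often.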